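I start with what the two paths share. The same two molecules meet: `C[N+:6](=[CH2:4])[N-:2]C(=O)C(F)(F)F` and `CO[C:7]#[CH:8]`. I read the nitrogen molecule. C4 is a methylene end, double-bonded to N6. N6 bears the methyl group and a formal plus charge. N2 sits next to it, with a formal minus charge and an acyl group that ends in the trifluoromethyl group. So the reactive ends of this molecule are C4 and N2, with N6 between them. Now the partner. C7 bears the methoxy group, C8 bears the hydrogen, and a triple bond joins them. Each path bonds both ends of the nitrogen molecule to the two carbons of the triple bond. Each product holds a five-membered ring. On both paths C4-N6 drops to a single bond. The two nitrogens stay bonded. In both products C7 and C8 are joined by a double bond.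

Here is the fork. There are two ways to pair the ends. I write down the substituted carbon at nitrogen path: `C[N+:6](=[CH2:4])[N-:2]C(=O)C(F)(F)F.CO[C:7]#[CH:8]>>CO[C:7]1=[CH:8][CH2:4][N:6](C)[N:2]1C(=O)C(F)(F)F`. There C4-C8 forms and N2-C7 forms. The methoxy carbon ends up on N2. Now the substituted carbon at carbon path: `C[N+:6](=[CH2:4])[N-:2]C(=O)C(F)(F)F.CO[C:7]#[CH:8]>>CO[C:7]1=[CH:8][N:2](C(=O)C(F)(F)F)[N:6](C)[CH2:4]1`. There C4-C7 forms and N2-C8 forms. The methoxy carbon ends up on C4. Two bonds form on each path. The atoms are the same, the pairing differs.

That leaves me with open questions. What lengths do the new bonds show at each transition state? How high is each barrier? What differs between the two transition states?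

I take the lengths one path at a time. The optimised saddle point of the substituted carbon at nitrogen path has C4-C8 at 2.04 Å and N2-C7 at 2.87 Å at the transition state of the substituted carbon at nitrogen path. I move to the other pairing. Its saddle point shows C4-C7 at 2.16 Å and N2-C8 at 2.42 Å at the transition state of the substituted carbon at carbon path.

Now the energies: unless the sentence names something else, read every energy as electronic energy at ωB97M-V/def2-TZVP on geometries from B3LYP-D3(BJ)/def2-SVP in the gas phase and every barrier as measured from the separated molecules. I set the two paths side by side. In the calculation, from the substituted carbon at nitrogen path to the substituted carbon at carbon path the barrier in electronic energy above the separated molecules at ωB97M-V/def2-TZVP//B3LYP-D3(BJ)/def2-SVP in the gas phase goes up by 6.4 kcal/mol, from 6.3 kcal/mol to 12.7 kcal/mol. On these barriers, the substituted carbon at nitrogen path is favoured over the substituted carbon at carbon path, of the paths computed. One further pair of barriers belongs here: the barrier in electronic energy above the separated molecules at B3LYP-D3(BJ)/def2-SVP in the gas phase on the substituted carbon at nitrogen path, 0.0 kcal/mol, is lower than that on the substituted carbon at carbon path, 6.7 kcal/mol. I also want the two products. Computed, the reaction energy in electronic energy between the separate, relaxed molecules of the two sides at ωB97M-V/def2-TZVP//B3LYP-D3(BJ)/def2-SVP in the gas phase on the substituted carbon at carbon path, -67.8 kcal/mol, is lower than that on the substituted carbon at nitrogen path, -64.9 kcal/mol.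

I go back to the saddle points, one question at a time. The bond orders are of Wiberg's kind, in the IAO basis and the charges are IAO charges, at B3LYP-D3(BJ)/def2-SVP. Where do the two saddle points stand on their paths? The transition state is early in both paths. Which new bond has come further on the substituted carbon at nitrogen path? At the transition state of the substituted carbon at nitrogen path, C4-C8 is further along than N2-C7.

Now the charges. C4 gains a new bond on both paths, so I look there. The charge on C4 at the transition state of the substituted carbon at nitrogen path, -0.12 e, and that at the transition state of the substituted carbon at carbon path, -0.13 e, are about the same. Next come the two carbons of the triple bond. The substituted carbon at nitrogen path has C8 with a charge of -0.32 e at the transition state of the substituted carbon at nitrogen path and C7 with a charge of 0.23 e. The substituted carbon at carbon path has C7 with a charge of 0.11 e at the transition state of the substituted carbon at carbon path and C8 with a charge of -0.26 e. That leaves the other end of the nitrogen molecule. The charge on N2 at the transition state of the substituted carbon at nitrogen path, -0.40 e, is more negative than that at the transition state of the substituted carbon at carbon path, -0.31 e. Does the charge on N2 at the transition state go along with the barrier in this pair?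

In this pair the lower barrier in electronic energy above the separated molecules at ωB97M-V/def2-TZVP//B3LYP-D3(BJ)/def2-SVP in the gas phase goes with the more negative charge on N2 at the transition state.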